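`C[c:4]1[cH:7][cH:5]c(=O)o[cH:3]1.c1coc([C:9]#[CH:8])n1>>C[C:4]1=[CH:7][C@H:5]2C(=O)O[C@@H:3]1[C:9](c1ncco1)=[CH:8]2`

`C[c:4]1[cH:7][cH:5]c(=O)o[cH:3]1.CC(C)(C)[C:9]#[CH:8]>>CC(C)(C)[C:9]1=[CH:8][C@@H:5]2C(=O)O[C@H:3]1[C:4](C)=[CH:7]2`

One class holds both reactions shown: taken from left to right as drawn, either one is a Diels-Alder reaction of a 2-pyrone with an alkyne.

Both reactions have the same pyrone on the left-hand side, `C[c:4]1[cH:7][cH:5]c(=O)o[cH:3]1`, a six-membered ring with a methyl group on C4. Beside it stands a terminal alkyne: `[CH:8]#[C:9]c1ncco1` in the oxazol-2-yl member and `[CH:8]#[C:9]C(C)(C)C` in the tert-butyl member. The right-hand side of each member is a single bicyclic molecule, `C[C:4]1=[CH:7][C@@H:5]2[CH:8]=[C:9](c3ncco3)[C@H:3]1OC2=O` for the oxazol-2-yl member and `C[C:4]1=[CH:7][C@@H:5]2[CH:8]=[C:9](C(C)(C)C)[C@H:3]1OC2=O` for the tert-butyl member, with a six-membered all-carbon ring spanned by the ester bridge. Two new bonds join the two molecules of the left-hand side: C5-C8 forms, from the ring carbon next to the carbonyl carbon, and C3-C9 forms, from the ring carbon next to the ring oxygen. None of the atom pairs bonded on the left-hand side is parted on the right-hand side. C8-C9 is a triple bond on the left-hand side and a double bond on the right-hand side. In the former pyrone ring, C5-C7 drops to a single bond, C4-C3 drops to a single bond, and C7-C4 rises to a double bond. The group that is changed is the substituent on C9: an oxazole ring, attached through its carbon between nitrogen and oxygen, in the oxazol-2-yl member, and a tert-butyl group, attached through its quaternary carbon, in the tert-butyl member. On the left-hand side it sits on the alkyne carbon C9, whose partner C8 carries a hydrogen. On the right-hand side it sits on C9 again, now bonded to C3 and doubly bonded to C8. On each side, then, the group stands directly on an atom whose bonds change.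

At neither level is a structure relaxed again: reactants and products stand as optimised at B3LYP-D3(BJ)/def2-SVP; either member's reaction energy is a difference between the separate, relaxed molecules of the two sides: right-hand side less left-hand side; a difference of 1.0 kcal/mol or less is too close to call; above that, the lower reaction energy is the more negative or less positive one; only the level changes; the reaction energies stay electronic and in the gas phase.

At B3LYP/def2-SVP the oxazol-2-yl member shows a reaction energy of -37.1 kcal/mol, the tert-butyl member one of -28.8 kcal/mol; the two differ by 8.3 kcal/mol, with the oxazol-2-yl member the lower.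

The oxazol-2-yl member has a reaction energy of -45.3 kcal/mol at B3LYP-D3(BJ)/def2-SVP, the tert-butyl member one of -39.0 kcal/mol; the oxazol-2-yl member's reaction energy is the lower of the two, by 6.3 kcal/mol.

The tert-butyl member's reaction energy less the oxazol-2-yl member's equals the energy of an exchange on paper, in which the tert-butyl member's reaction runs forwards and the oxazol-2-yl member's backwards.

On going from B3LYP/def2-SVP to B3LYP-D3(BJ)/def2-SVP the reaction energy of the oxazol-2-yl member shifts by -8.2 kcal/mol, the one of the tert-butyl member by -10.2 kcal/mol; with its sign, the difference is +8.3 kcal/mol before and +6.3 kcal/mol after the change, 2.0 kcal/mol apart.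

In this class, where 550 pairs of 320 reactions are counted, one reaction energy shifts by 8.9 kcal/mol and a pair's difference by 1.2 kcal/mol (median sizes); in eight pairs out of ten the difference changes by 2.3 kcal/mol at most; ranking is possible at B3LYP/def2-SVP for 433 pairs: at B3LYP-D3(BJ)/def2-SVP the ranking comes out the same in 377, opposite in 4, too close to call in 52; this pair was itself counted for the class.

For one more pair from the class, take the difference as it stands at B3LYP/def2-SVP and use that value at B3LYP-D3(BJ)/def2-SVP: eight pairs out of ten stay within 2.3 kcal/mol; the lower member stays the lower in 377 of 433 pairs that can be ranked; a difference changes by 1.2 kcal/mol in the median, a reaction energy on its own shifts by 8.9 kcal/mol: at least twice as much; the counts compare one setting with the other and give no verdict on either level.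

Carried over unchanged, this pair's difference would be off by 2.0 kcal/mol, within the 2.3 kcal/mol allowed; the ranking is the same both times: the oxazol-2-yl member lies lower at B3LYP/def2-SVP and at B3LYP-D3(BJ)/def2-SVP.

How often such an estimate holds was counted on some computed cases of the class; for further cases it may hold less often.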